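In the sultine `O=[S@@:3]1[CH2:5][CH:6]=[CH:9][C@@H:8](c2ccncc2)[O:4]1`, C8 carries one hydrogen and a pyridine ring, attached through the ring carbon opposite its nitrogen; C8 is also bonded to O4 and to the alkene carbon C9. At the other end of the ring, C5 is a methylene group between S3 and the alkene carbon C6, and S3 bears an exocyclic oxygen besides O4. The ring counts six atoms: S3, O4, C8, C9, C6 and C5. The product side holds sulfur dioxide `O=[S:3]=[O:4]` and the diene `c1cc(/[CH:8]=[CH:9]/[CH:6]=[CH2:5])ccn1`. The step drawn here, read from left to right, is a retro-hetero-Diels-Alder loss of sulfur dioxide from a sultine to a diene. Two bonds of the ring break, C5-S3 and C8-O4. C5-C6 rises to a double bond, and C9-C8 rises to a double bond as well, while C6-C9 drops to a single bond. O4-S3 rises to a double bond. The four carbons C5, C6, C9 and C8 make up the chain of the diene, with C5 as its methylene end and C8 as the end that carries the pyridine ring. The double bond between C8 and C9 is drawn trans. The two stereocentres drawn in the sultine, S3 and C8, are absent on the product side. By reaction energy is meant the difference between the separate, relaxed molecules of the two sides; all energies are electronic energies in the gas phase; both levels are run on one set of geometries, from B3LYP-D3(BJ)/def2-SVP. From B3LYP-D3(BJ)/def2-SVP to ωB97M-V/def2-TZVP this step's reaction energy goes from 9.3 kcal/mol to 5.8 kcal/mol, a shift of -3.5 kcal/mol. In this class, with 326 steps counted, the shift has a median of -5.8 kcal/mol, eight of ten from -6.9 kcal/mol to -4.1 kcal/mol; this step, one of those counted, lies over that span. On a further step of the class, the reaction energy at ωB97M-V/def2-TZVP is estimated as the one at B3LYP-D3(BJ)/def2-SVP less 5.8 kcal/mol, with a margin of 1.7 kcal/mol (how far the span above reaches from its median); the margin is on the shift between the two levels alone, not on how accurate either level is. For this step the rule yields 9.3 kcal/mol less 5.8 kcal/mol, that is 3.5 kcal/mol; at ωB97M-V/def2-TZVP the calculation gives 5.8 kcal/mol; the difference, 2.3 kcal/mol, is outside the margin.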